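A: Start with the groups, on the step as drawn: `CO[C:4](=[O:3])[N-:8][N+:1]#[C:6]c1c(F)c(F)c(F)c(F)c1F>>CO[c:4]1[o:3][c:6](-c2c(F)c(F)c(F)c(F)c2F)[n:1][n:8]1`. C6 carries the pentafluorophenyl ring and is triply bonded to N1, which bears a formal plus charge. N8 bears the formal minus charge and is joined to C4. That carbon holds the carbonyl oxygen O3 and the methoxy group.

B: Which atoms have to meet?

A: C6 and O3. The new bond is C6-O3, and the product is a ring of five atoms with no formal charges left. With its bonds written out, N8-C4 rises to a double bond, C6-N1 drops to a double bond and C4-O3 drops to a single bond.

B: Name the step.

A: The step drawn here, read from left to right, is a ring closure of an N-acyl nitrile imine to a 1,3,4-oxadiazole. The ring closes through the carbonyl oxygen of the alkoxycarbonyl group on nitrogen, not through that group's alkoxy oxygen.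

B: Where do the structures on the path come from?

A: The saddle point and the minima on both sides were optimised at B3LYP-D3(BJ)/def2-SVP, and every other level is a single point on those structures.

B: What is still open, then: how high is the barrier, and how far does its number differ from level to level?

A: Energies are given in electronic energy at B3LYP-D3(BJ)/def2-SVP in the gas phase and a barrier is counted from the minimum at the reactant end of the path, unless something else is named. Take the shifts before the barriers. Going from B3LYP-D3(BJ)/def2-SVP to B3LYP/def2-SVP//B3LYP-D3(BJ)/def2-SVP, in electronic energy in the gas phase, raises the barrier, counted from the minimum at the reactant end of the path, by 1.3 kcal/mol.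

B: And with another functional on the same basis set?

A: Going from B3LYP-D3(BJ)/def2-SVP to PBE0-D3(BJ)/def2-SVP//B3LYP-D3(BJ)/def2-SVP, in electronic energy in the gas phase, moves the barrier, counted from the minimum at the reactant end of the path, by 0.3 kcal/mol: the two values count as about the same.

B: A third one on that basis set?

A: Going from B3LYP-D3(BJ)/def2-SVP to ωB97X-D/def2-SVP//B3LYP-D3(BJ)/def2-SVP, in electronic energy in the gas phase, moves the barrier, counted from the minimum at the reactant end of the path, by 0.2 kcal/mol: the two values count as about the same.

B: And with the basis set changed as well?

A: Going from B3LYP-D3(BJ)/def2-SVP to M06-2X/6-31G(d)//B3LYP-D3(BJ)/def2-SVP, in electronic energy in the gas phase, moves the barrier, counted from the minimum at the reactant end of the path, by 0.1 kcal/mol: the two values count as about the same.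

B: Now the barriers themselves, in the same order.

A: Closing the ring costs a 12.0 kcal/mol barrier in electronic energy above the minimum at the reactant end of the path at B3LYP-D3(BJ)/def2-SVP in the gas phase. The next entry is a 13.3 kcal/mol barrier in electronic energy above the minimum at the reactant end of the path at B3LYP/def2-SVP//B3LYP-D3(BJ)/def2-SVP in the gas phase. Then comes a 12.3 kcal/mol barrier in electronic energy above the minimum at the reactant end of the path at PBE0-D3(BJ)/def2-SVP//B3LYP-D3(BJ)/def2-SVP in the gas phase. After that the calculation has an 11.8 kcal/mol barrier in electronic energy above the minimum at the reactant end of the path at ωB97X-D/def2-SVP//B3LYP-D3(BJ)/def2-SVP in the gas phase. The series closes with an 11.9 kcal/mol barrier in electronic energy above the minimum at the reactant end of the path at M06-2X/6-31G(d)//B3LYP-D3(BJ)/def2-SVP in the gas phase.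

B: What separates the two ends of the path, in that same order?

A: From reactant to product there is a reaction energy that comes to -17.0 kcal/mol in electronic energy between the minima at the two ends of the path at B3LYP-D3(BJ)/def2-SVP in the gas phase. The next entry is a reaction energy that comes to -15.8 kcal/mol in electronic energy between the minima at the two ends of the path at B3LYP/def2-SVP//B3LYP-D3(BJ)/def2-SVP in the gas phase. Then comes a reaction energy that comes to -21.1 kcal/mol in electronic energy between the minima at the two ends of the path at PBE0-D3(BJ)/def2-SVP//B3LYP-D3(BJ)/def2-SVP in the gas phase. After that stands a reaction energy that comes to -22.7 kcal/mol in electronic energy between the minima at the two ends of the path at ωB97X-D/def2-SVP//B3LYP-D3(BJ)/def2-SVP in the gas phase. The series closes with a reaction energy that comes to -27.3 kcal/mol in electronic energy between the minima at the two ends of the path at M06-2X/6-31G(d)//B3LYP-D3(BJ)/def2-SVP in the gas phase.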